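What happens, bond by bond, when this alkyne meets boron trichloride, and how high is the barrier?

Good question; let us begin at the reactant end of the path, with the two molecules exactly as drawn, `C#CC(C)(C)CC(C)C` and `ClB(Cl)Cl`. With labels on the reacting atoms, the whole reaction is `CC(C)CC(C)(C)[C:7]#[CH:3].Cl[B:1](Cl)[Cl:9]>>CC(C)CC(C)(C)/[C:7](=[CH:3]/[Cl:9])[B:1](Cl)Cl`.

Look at the alkyne. C3 is the terminal carbon of the triple bond and carries one hydrogen. C7 is the inner carbon of that bond, and it is joined to a quaternary carbon that bears two methyl groups and an isobutyl chain. On the other molecule, B1 carries three chlorines, and one of them has the label Cl9.

Now compare the two sides of the arrow. On the right, B1 is bonded to C7, Cl9 is bonded to C3, and B1 keeps the other two chlorines. C3 now bears Cl9 and its hydrogen. So C7-B1 forms, C3-Cl9 forms and B1-Cl9 breaks: two bonds form and one breaks. C7-C3 is drawn triple on the left and double on the right. The quaternary carbon and its chain stay as they are in the drawing.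

As drawn, from left to right, this step is a haloboration of an alkyne, boron and the halogen adding to one side over four centres.

C7-B1, C3-Cl9 and B1-Cl9 are the bonds to watch along the path. Two conventions come in here. Unless something else is named, an energy here is an electronic energy at B3LYP-D3(BJ)/def2-SVP in the gas phase and a barrier is counted from the complex of the two partners. The bond orders are of Wiberg's kind, in the IAO basis and the charges are IAO charges.

Take C7-B1, C3-Cl9 and B1-Cl9 by their labels, at the opening of the stretch in which they change. The point at 1% of the stretch of the path in which the bonds change has an electronic energy at B3LYP-D3(BJ)/def2-SVP in the gas phase of 8.7 kcal/mol above the complex of the two partners, with 2.56 Å for C7-B1 (bond order 0.10), 2.92 Å for C3-Cl9 (0.00), 1.77 Å for B1-Cl9 (1.13).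

Where does the transition state lie? 47% of the stretch of the path in which the bonds change lies before the transition state. At the transition state the three forming and breaking bonds stand, on average, at 41% of their change in bond order; under 40% counts as early and over 60% as late, so it is central; the per cent of the stretch measures something else, the place on the way.

How high does it stand? The calculation gives a barrier of 18.7 kcal/mol above the complex of the two partners, in electronic energy at B3LYP-D3(BJ)/def2-SVP in the gas phase. Beside it stands a barrier of 21.4 kcal/mol above the complex of the two partners, in electronic energy at ωB97M-V/def2-TZVP//B3LYP-D3(BJ)/def2-SVP in the gas phase.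

How does C7-B1 stand beside the other two bonds at the transition state? At the transition state, C3-Cl9 is less advanced than C7-B1, and at the transition state, B1-Cl9 is less advanced than C7-B1.

Do the bonds change together or one after the other? Along the path C7-B1 changes before C3-Cl9, and along the path C7-B1 changes before B1-Cl9. Along the path C3-Cl9 and B1-Cl9 change together.

At what place on the way does each bond make its change? C7-B1 has made half of its change by 35% of the stretch of the path in which the bonds change, C3-Cl9 has made half of its change by 58% of that stretch, and B1-Cl9 has made half of its change by 62% of that stretch. The path runs in two stages through a single transition state, with no minimum between them.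

Now look at C7-B1, C3-Cl9 and B1-Cl9 once more, on the other side of the transition state. The point at 99% of the stretch of the path in which the bonds change has an electronic energy at B3LYP-D3(BJ)/def2-SVP in the gas phase of 5.0 kcal/mol below the complex of the two partners, with 1.56 Å for C7-B1 (bond order 0.95), 1.79 Å for C3-Cl9 (0.98), 2.59 Å for B1-Cl9 (0.14).

From the point at 99% of that stretch the energy has 6.5 kcal/mol yet to fall to the minimum at the product end of the path. In the calculation, the step has a reaction energy that comes to -11.5 kcal/mol between the minima at the two ends of the path, in electronic energy at B3LYP-D3(BJ)/def2-SVP in the gas phase.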